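`CC[S+:6]([CH2:2][CH3:9])[CH-:1]c1c(F)c(F)c(F)c(F)c1F>>[CH2:9]=[CH2:2].CC[S:6][CH2:1]c1c(F)c(F)c(F)c(F)c1F`

`CC[S+:6]([CH2:2][CH3:9])[CH-:1]C#N>>[CH2:9]=[CH2:2].CC[S:6][CH2:1]C#N`

Taken from left to right as drawn, each of the two reactions is an alpha',beta elimination of a free sulfonium ylide over five centres, the ylide carbon taking the beta hydrogen, giving an alkene and a sulfide.

The pentafluorophenyl member and the cyano member differ in one place: the group on C1 is a pentafluorophenyl ring in the one and a cyano group in the other. The left-hand side of each reaction is a single molecule, the free ylide, with a positive charge on S6 and a negative charge on C1. S6 carries two ethyl groups. In one of them, C2 is the carbon bonded to S6, and C9 is the end carbon, which bears H9. The right-hand side of each reaction is two neutral molecules. One is the alkene, made of C2 and C9 with their remaining hydrogens. The other is the sulfide, in which S6 is bonded to the second ethyl group and to C1. In both members the H9-C1 bond forms, the H9-C9 bond breaks and the C2-S6 bond breaks. C9-C2 rises to a double bond, and both formal charges are gone. In the pentafluorophenyl member a ring carbon is bonded to C1, and in the cyano member the cyano carbon is. On both sides the group therefore sits directly on an atom whose bonds change, and on the right-hand side it belongs to the sulfide. C2 and C9 are further off from it on the left-hand side.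

Structures are not part of the comparison: reactants and products are those optimised at B3LYP-D3(BJ)/def2-SVP for both levels; gas phase and electronic energy are common to the four reaction energies; a difference of 1.0 kcal/mol or less is too close to call; above that, the lower reaction energy is the more negative or less positive one; for both members the reaction energy is taken between the separate, relaxed molecules of the two sides, right-hand side less left-hand side.

The pentafluorophenyl member has a reaction energy of -18.5 kcal/mol at B3LYP-D3(BJ)/def2-SVP, the cyano member one of -8.7 kcal/mol, so that the pentafluorophenyl member lies 9.8 kcal/mol lower.

At B3LYP-D3(BJ)/def2-TZVP, -17.2 kcal/mol is computed as the reaction energy of the pentafluorophenyl member, -7.2 kcal/mol as that of the cyano member; the two differ by 10.0 kcal/mol, with the pentafluorophenyl member the lower.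

Run the cyano member's reaction forwards and the pentafluorophenyl member's backwards, on paper: the energy of that exchange is the cyano member's reaction energy less the pentafluorophenyl member's.

The step from B3LYP-D3(BJ)/def2-SVP to B3LYP-D3(BJ)/def2-TZVP changes the reaction energy of the pentafluorophenyl member by +1.3 kcal/mol and that of the cyano member by +1.5 kcal/mol: the difference goes from +9.8 kcal/mol to +10.0 kcal/mol, a change of 0.2 kcal/mol.

Within the class (45 counted pairs from 38 reactions), one reaction energy shifts by 1.4 kcal/mol and a pair's difference by 0.4 kcal/mol (median sizes); in eight pairs out of ten the difference changes by 0.8 kcal/mol at most; ranking is possible at B3LYP-D3(BJ)/def2-SVP for 33 pairs: at B3LYP-D3(BJ)/def2-TZVP the ranking comes out the same in 28, opposite in none, too close to call in 5; this pair was itself counted for the class.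

If a further pair from the class is to be judged, the difference at B3LYP-D3(BJ)/def2-SVP serves as the estimate at B3LYP-D3(BJ)/def2-TZVP, to within 0.8 kcal/mol eight times out of ten; the ranking is kept in 28 of 33 ranked pairs; for a single reaction energy the median shift is 1.4 kcal/mol: at least twice a difference's 0.4 kcal/mol; the accuracy of either level is not what these counts test.

In this pair the difference changes by 0.2 kcal/mol, within the rule's 0.8 kcal/mol; the pentafluorophenyl member stays the lower member, at B3LYP-D3(BJ)/def2-SVP and at B3LYP-D3(BJ)/def2-TZVP.

How often such an estimate holds was counted on some computed cases of the class; for further cases it may hold less often.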